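As drawn, the two reactants `N[C:5](=O)[NH:3]O[C:8](O)=[O:7]` and `N[C:5](=O)[NH:3]O[CH:8]=[O:7]` share one skeleton: a carbamoyl carbon C5 attached to the nitrogen N3, an oxygen linking N3 to the carbon C8, and the carbonyl oxygen O7 on C8. The single difference is the group on C8, a hydroxy group in one member and a hydrogen in the other. It sits directly on a reacting atom. In the step `N[C:5](=O)[NH:3]O[C:8](O)=[O:7]>>N[C:5](=O)[O:7][C:8]1(O)O[NH:3]1`, N3-C8 forms, C5-O7 forms and N3-C5 breaks, while C8-O7 drops to a single bond. A three-membered ring of carbon, nitrogen and oxygen is closed in the product, and the carbamoyl group has moved from nitrogen to oxygen.

From the structures, the forecaster reasoned that the attack of nitrogen on the carbonyl carbon would decide the matter. It reasoned that a hydroxy group on that carbon would feed electron density into the carbonyl group, and that this would make the carbon a poorer target and steady the reactant. A further penalty was expected from the extra room that the hydroxy group would need beside the closing ring. The forecaster thought that any help from the hydroxy group would be felt mainly at the product end. The forecaster therefore expected the hydrogen member to have the lower barrier.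

A convention comes before any energy: unless something else is named, an energy here is an electronic energy at ωB97M-V/def2-TZVP on geometries from B3LYP-D3(BJ)/def2-SVP in the gas phase, and a barrier is counted from the minimum at the reactant end of the path. On which member comes out where, the blind forecast that the hydrogen member would have the lower barrier holds: the barrier in electronic energy above the minimum at the reactant end of the path at ωB97M-V/def2-TZVP//B3LYP-D3(BJ)/def2-SVP in the gas phase for the hydroxy member, 69.4 kcal/mol, is higher than that for the hydrogen member, 65.5 kcal/mol. In the calculation, the barrier in electronic energy above the minimum at the reactant end of the path at ωB97M-V/def2-TZVP//B3LYP-D3(BJ)/def2-SVP in the gas phase of the hydroxy member lies 3.9 kcal/mol above that of the hydrogen member. The blind forecast of 4.0 kcal/mol for the gap by which the hydrogen member would lie below the other, both barriers taken in electronic energy above the minimum at the reactant end of the path at ωB97M-V/def2-TZVP//B3LYP-D3(BJ)/def2-SVP in the gas phase, came out 0.1 kcal/mol too large, which counts as a hit.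

The transition states come next, in each of which the reacting atoms form a ring of four atoms. For what follows, the bond orders are of Wiberg's kind, in the IAO basis, at B3LYP-D3(BJ)/def2-SVP. The varied group stands on C8, and the bond to ask about at once is N3-C8. At the transition state of the hydroxy member, N3-C8 is further along than C5-O7, and N3-C8 is further along than N3-C5 at the transition state of the hydroxy member. Of the remaining pair, N3-C5 is further along than C5-O7 at the transition state of the hydroxy member. Turning to the other reaction, at the transition state of the hydrogen member, C5-O7 is less advanced than N3-C8, and at the transition state of the hydrogen member, N3-C5 is less advanced than N3-C8. There too, at the transition state of the hydrogen member, N3-C5 is further along than C5-O7. Set side by side, the two members are about the same in the N3-C8 distance, the C5-O7 distance, the N3-C5 distance, the mean share of their change in bond order that the three forming and breaking bonds have made and the synchronicity, all at the transition state. As for the position along the path, the transition state is late in both members.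

Where the step ends is the remaining question: the reaction energy in electronic energy between the minima at the two ends of the path at ωB97M-V/def2-TZVP//B3LYP-D3(BJ)/def2-SVP in the gas phase for the hydroxy member, 30.9 kcal/mol, is higher than that for the hydrogen member, 25.7 kcal/mol. On the level of the geometries themselves, the calculation gives a barrier of 70.8 kcal/mol in electronic energy above the minimum at the reactant end of the path at B3LYP-D3(BJ)/def2-SVP in the gas phase for the hydroxy member. Its counterpart shows a barrier of 67.9 kcal/mol in electronic energy above the minimum at the reactant end of the path at B3LYP-D3(BJ)/def2-SVP in the gas phase for the hydrogen member.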